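`C/[CH:3]=[CH:7]/N.[H]/[N:1]=[C:9](\C)N`

The ring to keep in view has four atoms at the saddle point, N1, C3, C7 and C9, and they belong to this reaction: `C/[CH:3]=[CH:7]/N.[H]/[N:1]=[C:9](\C)N>>C[C@@:9]1(N)[NH:1][C@H:3](C)[C@H:7]1N`. In this step, as in every member of its class, a carbon-carbon bond forms, a carbon-nitrogen bond forms, a carbon-carbon double bond becomes a single bond and a carbon-nitrogen double bond becomes a single bond; the members are steps that start from two molecules, all from a public data set and recomputed here. Membership goes by the changing bonds and by which of them share an atom, not by what else the molecules bear; the largest member has 10 non-hydrogen atoms.

Reading the drawing, two molecules. One is an enamine, with C3 and C7 as the two carbons of its double bond. C3 carries a methyl group and a hydrogen, C7 carries an amino group and a hydrogen, and the methyl and amino groups are drawn trans across C7-C3. The other is acetamidine. Its carbon, C9, is double-bonded to N1 and carries a methyl group and an amino group. N1 carries one hydrogen, drawn on the same side of C9-N1 as the methyl group.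

Now the bonds. N1-C3 forms, joining the nitrogen of the amidine to the methyl-bearing alkene carbon. C9-C7 forms, joining the amidine carbon to the amino-bearing alkene carbon. C7-C3 drops to a single bond, and C9-N1 drops to a single bond. What is new in the product is a four-membered ring of one nitrogen and three carbons, an azetidine. C9 now bears its methyl and amino groups on a ring carbon with four single bonds, N1 is a ring nitrogen with its hydrogen, and the drawing gives C3, C7 and C9 as stereocentres.

In this class two molecules meet at the saddle point; level, geometries and harmonic frequencies: B3LYP-D3(BJ)/def2-SVP; ideal gases, 298.15 K, 1 atm each; barriers count from the separated molecules. Zero-point energy, thermal enthalpy and entropy all change on the way up; the first two changes, and minus the temperature times the third, make the electronic barrier a free energy of activation. This step has an electronic barrier of 63.2 kcal/mol; in free energy it stands at 76.6 kcal/mol: a correction of +13.4 kcal/mol. The entropy term alone comes to +13.8 kcal/mol: at the saddle point two molecules move as one unit, and free motion has turned into vibration. Among 82 steps of this class the correction runs from +12.1 kcal/mol to +14.4 kcal/mol in four cases of five, with +13.4 kcal/mol as its median; the step told here lies inside that range. The rule to carry over: electronic barrier plus 13.4 kcal/mol gives the barrier in free energy, within 1.3 kcal/mol for at least four in five counted steps. On this step the rule predicts 76.6 kcal/mol, the calculation finds 76.6 kcal/mol, 0.0 kcal/mol away, inside the margin.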